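Let us start at the reactant end, with `O=[N+]([O-])c1ccc([C:5]2=[CH:6][CH:9]=[CH:7]C[CH2:3]2)cc1` on the board and every bond still as drawn. We have a six-membered ring that carries a nitrophenyl group on C5. Going round the ring from C5 we meet C6, then C9, then C7, then an unlabelled methylene carbon, then C3, which closes back onto C5. As drawn, C5-C6 and C9-C7 are double bonds, and C6-C9 is the single bond between them. C3 is a saturated carbon next to C5, and it holds the hydrogen we care about, H3.

Now the product, `O=[N+]([O-])c1ccc([C:5]2=[CH:3]C[CH2:7][CH:9]=[CH:6]2)cc1`. H3 has left C3 and is attached to C7. So H3-C3 breaks and H3-C7 forms. The ring carbons have to answer to that. C3-C5 rises to a double bond and C6-C9 rises to a double bond. C5-C6 drops to a single bond and C9-C7 drops to a single bond. The nitrophenyl group stays on C5 throughout, and the unlabelled methylene carbon keeps its place between C7 and C3.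

What do we want to know as we walk along? How long are the two bonds to H3 at the top of the path, and what is left of each? Where in the stretch of bond changes does the top lie? Does H3 let go of C3 and then take hold of C7, or do the two events run side by side? And how high is the climb?

Two conventions go on the corner of the board. For the bonding, bond orders are Wiberg bond orders in the IAO basis and charges are IAO charges. For the energies, the level is B3LYP-D3(BJ)/def2-SVP in the gas phase and the energies are given in electronic energy, unless something else is named; a barrier is counted from the minimum at the reactant end of the path.

We go to the top of the path and look at H3 between its two carbons: 50% into the stretch of the path in which the bonds change, the electronic energy at B3LYP-D3(BJ)/def2-SVP in the gas phase stands at 44.7 kcal/mol above the minimum at the reactant end of the path; H3-C7 is 1.51 Å long (bond order 0.44), H3-C3 is 1.52 Å long (0.43). As for the sequence of the two events at H3, along the path H3-C3 and H3-C7 change together.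

That top defines the climb, which the calculation gives as a barrier in electronic energy above the minimum at the reactant end of the path at B3LYP-D3(BJ)/def2-SVP in the gas phase that comes to 44.7 kcal/mol. On the same geometries, the second treatment yields a barrier in electronic energy above the minimum at the reactant end of the path at ωB97M-V/def2-TZVP//B3LYP-D3(BJ)/def2-SVP in the gas phase that comes to 45.1 kcal/mol.

What remains is the product side. There we look again at the same two distances, from H3 to the carbon it has left and from H3 to the carbon it has joined, and at the energy still to be given back. Near the end of the stretch, 93% into the stretch of the path in which the bonds change, the electronic energy at B3LYP-D3(BJ)/def2-SVP in the gas phase stands at 22.5 kcal/mol above the minimum at the reactant end of the path; H3-C7 is 1.13 Å long (bond order 0.86), H3-C3 is 2.01 Å long (0.05).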